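The reaction as drawn is `c1cc(C)c(c(NC(c2cccc([N+:6](=O)[O-:9])c2[O-])=O)c1)C.C[CH2:8][Br:7]>>c1(NC(=O)c2c([O-])c(ccc2)[N+:6](=O)[O:9][CH2:8]C)cccc(C)c1C.[Br-:7]`. O9 is a formally anionic oxygen of the nitro group on N6. N6 sits on a ring carbon, and the neighbouring ring carbon bears a second anionic oxygen. The amide group stands on the other side of that oxygen-bearing carbon. C8 is the methylene carbon of the bromoethane, bonded to Br7 and to a methyl group.

In kind, the step is a substitution of halide by an anion.

In the product, O9-C8 is a new bond and C8-Br7 is lost, with the bromine present as bromide. The ring, the amide group and the dimethylphenyl group are drawn alike on both sides.

How high is the saddle point between these two sides? For this question, the measure is gas-phase electronic energy, from the isolated molecules, except where stated. A neural network potential named OrbMol v2 yielded both geometries and energies. The step has a barrier that comes to 20.9 kcal/mol above the separated molecules, in electronic energy. The barrier belongs to a single starting conformer.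

What becomes of that number when the kind of energy changes? In the treatment of low modes after Grimme, each vibration's entropy lies between that of a harmonic oscillator and that of a free rotor, the softer the vibration, the closer to the rotor, while zero-point energy and enthalpy stay harmonic. With that treatment the step has a barrier that comes to 33.5 kcal/mol above the isolated molecules, in free energy (low modes after Grimme, 298 K, 1 atm). Free energy instead of electronic energy raises the barrier counted from the isolated molecules by 12.6 kcal/mol.

Where does the count begin? Two partners offer a second zero, the minimum that they form with each other. The same saddle point then shows a barrier that comes to 30.2 kcal/mol above the complex of both partners, in electronic energy. The electronic barrier is 9.3 kcal/mol higher from the complex of the two partners than from the separated molecules. In the other kind of energy the step shows a barrier that comes to 30.9 kcal/mol above the two partners' complex, in free energy. The potential stands in for ωB97M-V/def2-TZVPD.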